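In `CS[C@@]1(C)C[C@@H:5]2[N:4]=[N:9][C@@:8]1(C)[N:1]=[N:6]2>>CS[C@@]1(C)C[CH:5]=[N:4][N:9]=[C:8]1C.[N:6]#[N:1]`, C8 carries a methyl group and is bonded to a ring carbon that holds another methyl group and the methylthio group. C5 carries a hydrogen and is bonded to the ring methylene. Each of these two carbons also bears two nitrogens: C8 is joined to N1 and N9, C5 to N6 and N4. Three bridges of two atoms each link C5 and C8: N4 with N9, N1 with N6, and the methylene with the methylthio carbon. Within each of the two nitrogen bridges the atoms are doubly bonded.

The step drawn here, read from left to right, is a retro-Diels-Alder loss of dinitrogen from the bicyclic adduct of an azine and an alkene.

Which bonds change? C8-N1 and N6-C5 break. N1 and N6 leave as `N#N`. C8-N9 rises to a double bond, C5-N4 rises to a double bond, and N4-N9 drops to a single bond. C5 keeps N4, C8 keeps N9, and the carbon with the methylthio group carries none of the bonds that change. The ring of `CS[C@@]1(C)CC=NN=C1C` has six atoms.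

What would one expect from these structures alone? The forecaster expected a large driving force, with a very strong triple bond created between N1 and N6 and a conjugated ring left behind. The transition state should therefore come early along the path. The forecaster judged C8-N1 to be the weaker of the two breaking bonds. The forecaster reasoned that C8 would stabilize radical or cationic character better than C5 with its single hydrogen. C8-N1 was expected to lengthen first, with N6-C5 lagging and snapping only after the barrier. That difference should be strong enough for a path in two stages through a single transition state. The first stage would be the stretching of C8-N1 as the nitrogen bridge swings, and the second would be the rapid rupture of N6-C5. The forecaster reasoned that the substitution at C8 and the tension of the bicycle should bring the barrier somewhat below that of unactivated analogues.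

What does the calculation make of this? Barriers are counted from the minimum at the reactant end of the path; unless something else is named they are given in electronic energy, in the gas phase, at B3LYP-D3(BJ)/def2-SVP. Bond orders are Wiberg bond orders in the IAO basis and charges are IAO charges. The two bonds to watch along the path are C8-N1 and N6-C5, the links that hold the nitrogen bridge to the ring.

At 2% of the stretch of the path in which the bonds change the electronic energy at B3LYP-D3(BJ)/def2-SVP in the gas phase is 1.8 kcal/mol above the minimum at the reactant end of the path, with C8-N1 at 1.56 Å (bond order 0.89), N6-C5 at 1.53 Å (0.91).

Now the height of the summit: how much energy does the molecule need to reach it? The climb comes out as a 9.1 kcal/mol barrier in electronic energy above the minimum at the reactant end of the path at B3LYP-D3(BJ)/def2-SVP in the gas phase. Beside it stands a 12.0 kcal/mol barrier in electronic energy above the minimum at the reactant end of the path at ωB97M-V/def2-TZVP//B3LYP-D3(BJ)/def2-SVP in the gas phase. The blind forecast of 30.0 kcal/mol for the barrier in electronic energy above the minimum at the reactant end of the path at B3LYP-D3(BJ)/def2-SVP in the gas phase lies 20.9 kcal/mol over the calculated value.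

Where on the path does the summit lie, and what do the two bonds look like there? The transition state lies at 29% of the stretch of the path in which the bonds change. The molecule at that place has this shape: at 29% of the stretch of the path in which the bonds change the electronic energy at B3LYP-D3(BJ)/def2-SVP in the gas phase is 9.1 kcal/mol above the minimum at the reactant end of the path, with C8-N1 at 1.82 Å (bond order 0.55), N6-C5 at 1.80 Å (0.57). The blind forecast that the transition state would be early does not hold: judged by how far the bond changes have come, the transition state is central.

Do the two bonds go one after the other, or as a pair? C8-N1 is half changed at 34% of the stretch of the path in which the bonds change, and N6-C5 is half changed at 35% of that stretch. C8-N1 and N6-C5 are about equally far along at the transition state. On the sequence of the two bonds, the blind forecast that C8-N1 would change before N6-C5 along the path does not hold: along the path C8-N1 and N6-C5 change together. The forecast that the path would run in two stages does not hold: the path has a single stage.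

What is left of the two links once the summit has been passed? The place to look is the stretch beyond it, where the nitrogen bridge is leaving the ring.

At 52% of the stretch of the path in which the bonds change the electronic energy at B3LYP-D3(BJ)/def2-SVP in the gas phase is 1.6 kcal/mol above the minimum at the reactant end of the path, with C8-N1 at 2.03 Å (bond order 0.26), N6-C5 at 2.04 Å (0.27). At 52% of that stretch the path is not yet at its end: the energy there lies 38.0 kcal/mol above the minimum at the product end of the path. The step as a whole has a reaction energy of -36.4 kcal/mol in electronic energy between the minima at the two ends of the path at B3LYP-D3(BJ)/def2-SVP in the gas phase.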